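`C=[C:5](C)[CH2:7][CH2:1][N:8](C)N`

Look with me at a ring of four atoms, C5, C7, C1 and N8: at the saddle point of this step, the bonds change inside that ring. Write the reaction down as drawn: `C=[C:5](C)[CH2:7][CH2:1][N:8](C)N>>[CH2:7]=[CH2:1].C=[C:5](C)[N:8](C)N`. A carbon-nitrogen bond forms, a carbon-carbon bond breaks, a carbon-nitrogen bond breaks and a carbon-carbon single bond becomes a double bond: this pattern the step shares with the other members of its class, steps that start from one molecule, all from two public data sets, all recomputed at one level. The class takes in which changing bonds share an atom and leaves out all else in a structure; in size the members go up to 10 non-hydrogen atoms. What is the starting molecule? You are looking at a hydrazine with an unsaturated chain on one nitrogen. N8 carries a methyl group, an amino group and the chain that begins at C1. C1 and C7 are two methylene carbons joined by a single bond, and C7 is bonded to C5. C5 is an alkene carbon: it bears a methyl group and, through its double bond, a methylene end. Which bonds change, then? Take them one at a time. N8-C5 forms. C7-C5 breaks. C1-N8 breaks. C1-C7 rises to a double bond. What do you hold at the end? You hold two molecules: ethene, built from C7 and C1, and a new hydrazine in which C5 bears N8 in the place of C7.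

The two barriers told here count from the minimum at the reactant end of the path; in this class one molecule passes through the saddle point; all at B3LYP-D3(BJ)/def2-SVP in the gas phase, the geometries and harmonic frequencies too. To the electronic barrier is added the change in zero-point energy, the energy that a molecule's vibrations keep even at absolute zero. A correction of -2.6 kcal/mol leads from this step's barrier of 82.8 kcal/mol in electronic energy to 80.2 kcal/mol with zero-point energy. 387 steps counted for the class: a median correction of -2.6 kcal/mol, four in five between -3.4 kcal/mol and -1.6 kcal/mol; this step's correction lies inside that range. On a further step of the class take 2.6 kcal/mol off the electronic barrier and keep a margin of 1.0 kcal/mol: that held in at least four of five counted steps. Checked on this step itself: 80.2 kcal/mol from the rule, 80.2 kcal/mol from the calculation, a distance of 0.0 kcal/mol, inside the margin.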